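Consider the hydrogen shift `O[C@@H]1[C@@H]2C[N:5]2[CH2:9]1>>O[C@@H]1[C@@H]2C[NH+:5]2[CH-:9]1`, treated at B3LYP/def2-SVP on geometries from B3LYP-D3(BJ)/def2-SVP, with gas phase as the medium. What barrier does this level give, as electronic energy counted from the minimum at the reactant end of the path, and what is the length of each forming or breaking bond at the transition state?

The drawn structures fix the bookkeeping. In `O[C@@H]1[C@@H]2C[N:5]2[CH2:9]1` the atom H9 sits on C9, and C9 is bonded directly to N5, the nitrogen shared by the two fused rings. In `O[C@@H]1[C@@H]2C[NH+:5]2[CH-:9]1` the same hydrogen sits on N5, which now bears a formal positive charge, while C9 bears a formal negative charge. So C9-H9 breaks and N5-H9 forms, and the three reacting atoms make up a ring of three atoms at the saddle point. No other bond is redrawn.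

What remains open? Does the transfer pass through an intermediate, and where along the path does the saddle point lie? On the course of the path, the path runs in one stage, and the transition state is late. How are the two bonds divided there? The calculation gives a Wiberg bond order (IAO basis) of 0.58 for N5-H9 at the transition state and a Wiberg bond order (IAO basis) of 0.29 for C9-H9. What does the charge separation cost between the two minima? This level gives a reaction energy of 58.7 kcal/mol in electronic energy between the minima at the two ends of the path at B3LYP/def2-SVP//B3LYP-D3(BJ)/def2-SVP in the gas phase.

To sum up, the barrier is 86.7 kcal/mol in electronic energy, counted from the reactant, at B3LYP/def2-SVP in the gas phase. At the saddle point N5-H9 is 1.12 Å and C9-H9 is 1.54 Å.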